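Notes to self on what "the barrier" means for one hydrogen shift. Reactant `C1=CC(c2ccccn2)C=C1`, labelled `c1ccc([C@H:1]2[CH:8]=[CH:9][CH:6]=[CH:5]2)nc1`: a five-membered carbon ring with two double bonds, and C1 as its one saturated carbon. C1 carries H1 and a pyridyl group, attached through the carbon next to the ring nitrogen. C5 and C8 are the ring neighbours of C1, each bearing one hydrogen. In the product `[CH:9]1=[CH:6][CH2:5][C:1](c2ccccn2)=[CH:8]1` the hydrogen sits on C5. H1-C1 breaks and H1-C5 forms. Around the ring, C1-C8 rises to a double bond, C9-C6 rises to a double bond, C8-C9 drops to a single bond, and C6-C5 drops to a single bond. The pyridyl group stays on C1, which now belongs to the diene.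

How high is the saddle point, and how does the answer depend on what gets quoted? Convention for these notes: energies are given in electronic energy at ωB97M-V/def2-TZVP//B3LYP-D3(BJ)/def2-SVP in the gas phase, unless something else is named, and a barrier is counted from the reactant at its lowest located minimum. On that footing the hydrogen transfer has a 22.6 kcal/mol barrier in electronic energy above the reactant at its lowest located minimum at ωB97M-V/def2-TZVP//B3LYP-D3(BJ)/def2-SVP in the gas phase.

Now the kinds of energy, one at a time. Including vibrational ground-state energy, I get a 20.4 kcal/mol barrier in electronic energy with zero-point energy above the reactant at its lowest located minimum at ωB97M-V/def2-TZVP//B3LYP-D3(BJ)/def2-SVP in the gas phase. The thermal step leads to a 20.2 kcal/mol barrier in enthalpy above the reactant at its lowest located minimum at ωB97M-V/def2-TZVP//B3LYP-D3(BJ)/def2-SVP in the gas phase. With entropy included there is a 21.0 kcal/mol barrier in free energy (harmonic, 1 atm) above the reactant at its lowest located minimum at ωB97M-V/def2-TZVP//B3LYP-D3(BJ)/def2-SVP in the gas phase. The Grimme treatment gives every vibration an entropy between that of a harmonic oscillator and that of a free rotor, leaning toward the rotor as the vibration gets softer, while zero-point energy and enthalpy remain harmonic. Treated this way, the step has a 20.7 kcal/mol barrier in free energy (low modes after Grimme, 1 atm) above the reactant at its lowest located minimum at ωB97M-V/def2-TZVP//B3LYP-D3(BJ)/def2-SVP in the gas phase. At the other standard state the computed value is a 20.7 kcal/mol barrier in free energy (low modes after Grimme, 1 M) above the reactant at its lowest located minimum at ωB97M-V/def2-TZVP//B3LYP-D3(BJ)/def2-SVP in the gas phase.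

Next come the levels of theory. Keeping the structures of the saddle point and of the minima on both sides as B3LYP-D3(BJ)/def2-SVP gave them, the barrier in electronic energy above the reactant at its lowest located minimum in the gas phase is 21.1 kcal/mol at B3LYP-D3(BJ)/def2-SVP, 22.4 kcal/mol at M06-2X/6-31G(d), 20.9 kcal/mol at M06-2X/def2-TZVP, 21.1 kcal/mol at ωB97X-D/def2-SVP and 22.6 kcal/mol at ωB97M-V/def2-TZVP. Against the geometry's own level, going from B3LYP-D3(BJ)/def2-SVP to M06-2X/6-31G(d)//B3LYP-D3(BJ)/def2-SVP, in electronic energy in the gas phase, raises the barrier, counted from the reactant at its lowest located minimum, by 1.2 kcal/mol. For the second one, going from B3LYP-D3(BJ)/def2-SVP to M06-2X/def2-TZVP//B3LYP-D3(BJ)/def2-SVP, in electronic energy in the gas phase, moves the barrier, counted from the reactant at its lowest located minimum, by 0.2 kcal/mol, which counts as about the same. Also, going from B3LYP-D3(BJ)/def2-SVP to ωB97X-D/def2-SVP//B3LYP-D3(BJ)/def2-SVP, in electronic energy in the gas phase, moves the barrier, counted from the reactant at its lowest located minimum, by 0.0 kcal/mol, which counts as about the same.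

Solvent models close the notes. Going from the gas phase to a conductor-like polarizable continuum model of toluene at B3LYP-D3(BJ)/def2-SVP, in electronic energy, moves the barrier, counted from the reactant at its lowest located minimum, by 0.1 kcal/mol, which counts as about the same, and going from the gas phase to the SMD (solvation model based on density) continuum model of toluene at B3LYP-D3(BJ)/def2-SVP, in electronic energy, moves the barrier, counted from the reactant at its lowest located minimum, by 0.6 kcal/mol, which counts as about the same. Going from the gas phase to a conductor-like polarizable continuum model of acetonitrile at B3LYP-D3(BJ)/def2-SVP, in electronic energy, moves the barrier, counted from the reactant at its lowest located minimum, by 0.2 kcal/mol, which counts as about the same, and going from the gas phase to the SMD (solvation model based on density) continuum model of acetonitrile at B3LYP-D3(BJ)/def2-SVP, in electronic energy, moves the barrier, counted from the reactant at its lowest located minimum, by 0.9 kcal/mol, which counts as about the same.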